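`CO[C@@H](Cc1ccccc1)C[C:5](Cc1ccccc1)=[O:7].[MnH:6]<-1<-2(<-[NH:8](CC[P:3]2(C)C)CC[P:1]1(C)C)(<-[C-]#[O+])<-[C-]#[O+]`

Next to Mn6 sit the hydride H6 and the amine N8 with its H8, and the partner brings the carbonyl C5-O7, with a benzyl group on C5 and a side chain carrying a methoxy group and another benzyl group: `CO[C@@H](Cc1ccccc1)C[C:5](Cc1ccccc1)=[O:7].[MnH:6]<-1<-2(<-[NH:8](CC[P:3]2(C)C)CC[P:1]1(C)C)(<-[C-]#[O+])<-[C-]#[O+]>>CO[C@@H](Cc1ccccc1)C[C@@H:5](Cc1ccccc1)[O-:7].[Mn+:6]<-1<-2(<-[P:1](C)(C)CC[NH:8]2CC[P:3]1(C)C)(<-[C-]#[O+])<-[C-]#[O+]`. What happens here is the shift of a hydride from a pincer complex of manganese to a carbonyl group, as far as the ion pair. In the starting complex Mn6 carries two carbon monoxide ligands and an amine pincer with two dimethylphosphino arms, and the two drawn molecules form one complex at the start. Behind the coordinates and energies stands a neural network potential, OrbMol v2. The complex was computed as a singlet throughout. Each phosphorus arm reaches N8 through an ethane bridge, and each arm closes a ring with the metal. As drawn, C5-H6 forms, and Mn6-H6 breaks. C5 starts without a stereo mark and ends with one, separated by a methylene from the marked methoxy-bearing carbon along the chain.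

A few things stay open on paper. How far along is H6 at the saddle? Does H8 stay on N8, and does O7 reach for it? Does the metal keep any hold on H6 once C5 has it? And what does the whole step cost?

Now the shape, point by point. In the starting form, H6 sits on Mn6 alone and C5-O7 is a carbonyl. No bond lengths are given for the start and the end, as too few were checked. At the top of the barrier C5-H6 is 1.62 Å, and at the top of the barrier Mn6-H6 is 1.69 Å. At the top of the barrier the angle Mn6-H6-C5 comes to 148°. N8-H8 reads 1.02 Å at the top of the barrier, and O7···H8 is 1.98 Å at the top of the barrier. O7-C5 comes to 1.25 Å at the top of the barrier. Mn6-N8 comes to 2.16 Å at the top of the barrier, and Mn6-P3 is 2.27 Å at the top of the barrier. Mn6-P1 is 2.25 Å at the top of the barrier. In the final form, C5 carries the former H6, O7 has become an alkoxide with a negative charge, and the metal carries a positive one. At the end H8 is still on N8 and holds O7, and the two ions lie together as a pair, and the drawing leaves it out, but at the end H6 is still held by Mn6 as well.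

Now the energies. OrbMol v2 approximates ωB97M-V/def2-TZVPD; a small network taught at that level on like steps corrected the electronic energies. The electronic energies hold no zero-point energy, and a hydrogen moves in this step. Gas-phase electronic energy is meant, counted from the first minimum. The climb runs to a saddle point 9.7 kcal/mol above the start. The start is one located arrangement of the partners, in one conformer, which need not be the lowest. Counted from the start, the final form is 7.1 kcal/mol higher. The final form sits behind a return barrier of 2.6 kcal/mol. One barrier of the step, forward or back, is near the method's error. Just this step of the cycle was calculated.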